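The bonds that have to be made and broken are read from the reaction as drawn: `Br[C:7]([CH:2]=[CH2:3])=[CH2:9].CC[CH:1]=[O:5]>>CC[C@@H:1]1[CH2:3][CH:2]=[C:7](Br)[CH2:9][O:5]1`. As drawn, from left to right, this step is a hetero-Diels-Alder reaction of a diene with a heterodienophile. The diene `[CH2:3]=[CH:2][C:7](=[CH2:9])Br` is a chain of four carbons, C3, C2, C7 and C9, with a carbon-carbon double bond at each end of the chain. C3 and C9 are unsubstituted methylene ends, C2 bears one hydrogen, and C7 bears a bromine, the one substituent of the diene. The partner is propanal, `CC[CH:1]=[O:5]`. Its aldehyde carbon C1 bears a hydrogen and an ethyl group, and O5 is the carbonyl oxygen. Two bonds form, C3-C1 and C9-O5, and each joins a methylene end of the diene to one atom of the carbonyl group. No bond breaks outright; the remaining changes are changes of order. C3-C2 and C7-C9, the two double bonds of the diene, each drop to a single bond. C2-C7, the single bond between them, rises to a double bond. C1-O5 drops to a single bond. The carbon-bromine bond and the substituents on C1 take no part in these changes. New in the product `CC[C@@H:1]1[CH2:3][CH:2]=[C:7](Br)[CH2:9][O:5]1` is a six-membered ring of five carbons and one oxygen, with C2-C7 as its one carbon-carbon double bond and the bromine on C7 at that double bond. C1 is now a stereocentre, bearing the ethyl group, a hydrogen, O5 and C3. At the saddle point the reacting atoms form a ring of six atoms, and the transition state is endo. The geometries come from B3LYP-D3(BJ)/def2-SVP; the barriers, electronic energies in the gas phase, count from the separated molecules. -7.3 kcal/mol: by so much this step's barrier moves from B3LYP/def2-SVP, 30.1 kcal/mol, to B3LYP-D3(BJ)/def2-SVP, 22.8 kcal/mol. Of its class 638 steps are computed alike: for them that move has a median of -7.2 kcal/mol, and eight of ten lie between -8.9 kcal/mol and -6.0 kcal/mol: this step lies inside that span. Add the class's median to a barrier at B3LYP/def2-SVP: in eight of ten or more of these steps the sum lay within 1.7 kcal/mol of the barrier at B3LYP-D3(BJ)/def2-SVP; on a next step of the class allow for as much. On this step itself 30.1 kcal/mol with the median added gives 22.9 kcal/mol, 0.1 kcal/mol from the 22.8 kcal/mol at B3LYP-D3(BJ)/def2-SVP: within that allowance.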